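Picture what the forecaster had in front of it: the reactant `[H]/N=[C:7](\[C:3](N)=[N:2]/O)[CH3:1]`, the product `N=[C:7]=[C:3](N)[N:2](O)[CH3:1]`, the bonds that change, and the level and medium of the calculation. What did it lack? Every number. So you can follow its reasoning with nothing but the drawings, and that is what we do now.

Read the drawings yourself to begin with. In the reactant the methyl carbon C1 is bonded to C7, the imine carbon. In the product C1 is bonded to N2, the nitrogen that carries the hydroxyl group. C1-C7 breaks and C1-N2 forms. C3 bears the amino group and is bonded to both C7 and N2, so the reacting atoms C1, C7, C3 and N2 make a ring of four atoms at the saddle point.

How did the reasoning go? The forecaster pictured the methyl carbon bridging two centres that are not neighbours, held only partly by each. It reasoned that the methyl group has nothing of its own to stabilise such an arrangement, so the barrier should be out of thermal reach at ordinary temperatures. The forecaster thought that the amino group on C3 and the lone pair on N2 would ease things somewhat, and it expected a value below that of an all-carbon shift. For the geometry, both partial bonds should be stretched and alike in length. As its last word on position, the forecaster guessed a central transition state.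

Now the calculation, geometry before energy. The saddle point shows C1-N2 at 2.03 Å and C1-C7 at 2.28 Å at the transition state. How much bonding is left in those contacts? A word on terms: by bond order is meant the Wiberg bond order in the IAO basis, by charge the IAO charge, at B3LYP-D3(BJ)/def2-SVP on the data set's geometries. The calculation gives a C1-N2 bond order of 0.48 at the transition state and a C1-C7 bond order of 0.35. In shares of the change, C1-N2 has made 48% of its change in bond order, and C1-C7 has made 66% of its change in bond order. The skeleton answers with a C3-C7 bond order of 1.32 and a C3-N2 bond order of 1.33. As an overall figure, on average the two forming and breaking bonds stand at 57% of their change in bond order.

And how high is it? You need the convention before any energy: energies are given in electronic energy at B3LYP-D3/TZVP in the gas phase, unless something else is named, and a barrier is counted from the reactant as the data set optimised it on its own. The energies are the RGD1 data set's own, at B3LYP-D3/TZVP; the set assigned the saddle point to this reaction with a trained classifier and reports no path followed from it at a DFT level; bond orders and charges are ours, at B3LYP-D3(BJ)/def2-SVP on the data set's geometries. The calculation gives a barrier of 103.8 kcal/mol in electronic energy at B3LYP-D3/TZVP in the gas phase (above the reactant as the data set optimised it on its own). Between the two sides it gives a reaction energy of 44.1 kcal/mol in electronic energy at B3LYP-D3/TZVP in the gas phase (between the molecules of the two sides, each as the data set optimised it on its own). For the way back it gives a 59.7 kcal/mol reverse barrier in electronic energy at B3LYP-D3/TZVP in the gas phase (above the product as the data set optimised it on its own).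

That leaves the verdicts, item by item. On the height: the blind forecast of 62.0 kcal/mol for the barrier in electronic energy at B3LYP-D3/TZVP in the gas phase (above the reactant as the data set optimised it on its own) came out 41.8 kcal/mol too low. On the new bond: the blind forecast of 2.05 Å for C1-N2 at the transition state came out 0.02 Å too long, which counts as a hit. On the old bond: the forecast of 2.05 Å for C1-C7 came out 0.23 Å too short. On the position of the saddle point: the blind forecast that the transition state would be central holds: the transition state is central.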